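`COC(=O)C[N+:3](=[CH2:7])[B-:9](F)(F)[CH2:4]/[CH:8]=[CH:1]/C`

Start with the ring of six reacting atoms, which you trace from C7 through N3, B9, C4 and C8 to C1. Here is the step as drawn: `COC(=O)C[N+:3](=[CH2:7])[B-:9](F)(F)[CH2:4]/[CH:8]=[CH:1]/C>>COC(=O)C[N:3]([CH2:7][C@H:1](C)[CH:8]=[CH2:4])[B:9](F)F`. The step drawn here, read from left to right, is a transfer of the allyl group from boron to the imine carbon within the adduct of an allylborane with an imine, over a ring of six, giving an aminoborane.

What do you have on the left? One molecule, in which nitrogen N3 carries a formal positive charge and a double bond to the methylene end C7, while boron B9 carries a formal negative charge. What hangs on that boron? Two fluorines and a carbon chain that starts at C4, in which C8 and C1 share a trans double bond. C1 carries a methyl group, and a methylene arm ending in the methyl ester group stands on N3.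

And on the right? Again one molecule, with no formal charge on N3 or on B9. Which bond is new? C1-C7 forms, joining the carbon with the methyl group to the methylene end. Which bond is lost? C4-B9 breaks. B9 is four-coordinate on the left and three-coordinate on the right.

What becomes of the double bonds? N3-C7 drops to a single bond, C1-C8 drops to a single bond, and C8-C4 rises to a double bond. On the right, C4 is a terminal methylene carbon, and C1 is a stereocentre.

The geometries, the harmonic frequencies and the energies all come from one level, B3LYP-D3(BJ)/def2-SVP in the gas phase; in this class one molecule becomes another; the two reaction energies told here are taken between the reactant and the product, each at its lowest located minimum, as the product side's energy less the reactant side's. This step's reaction energy is -23.8 kcal/mol in electronic energy and -21.8 kcal/mol with zero-point energy: a correction of +2.0 kcal/mol. The correction is a change in zero-point energy, the energy that every vibration keeps even at absolute zero: no molecule is gained or lost here, so the correction reflects stiffer or softer vibrations, not more or fewer of them. Taking every class together, over 17,607 computed steps in which one molecule becomes another, none larger than 26 non-hydrogen atoms, the median correction is 0.0 kcal/mol, four in five from -0.9 kcal/mol to +1.9 kcal/mol; where no class is known, the rule by the count of molecules adds nothing to the electronic reaction energy; keep a margin of 1.9 kcal/mol. The 192 steps counted for this class have their median correction at +1.8 kcal/mol, and four in five of the corrections lie between +1.5 kcal/mol and +2.1 kcal/mol; this step lies inside that range. Knowing the class sharpens the estimate: add 1.8 kcal/mol to the electronic reaction energy of a further step to reach the one with zero-point energy, margin 0.3 kcal/mol, that range's farthest reach from its median, which covers at least four in five of the counted steps; a margin here is on the correction alone, not on the reaction energy's own accuracy. This step by the count of molecules: -23.8 kcal/mol unchanged, against -21.8 kcal/mol from the calculation, a gap of 2.0 kcal/mol, outside the count's margin of 1.9 kcal/mol. The class's rule on this step: -23.8 kcal/mol plus 1.8 kcal/mol gives -22.0 kcal/mol, which lies 0.2 kcal/mol from the computed -21.8 kcal/mol, inside the class's margin of 0.3 kcal/mol; on this step the class's rule is the closer of the two.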